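Structures first: `C1N(CCC(C)C1)[C@H](c1ccc(F)cc1)c1cc[c:7]([CH:1]CC2CC2)cc1-c1ccc(cc1)C(F)(F)F.O(C([CH:2]=[CH2:3])=O)C>>C1(CCN(CC1)[C@@H](c1cc[c:7]([C@@H:1](CC2CC2)[CH2:3][CH:2]C(=O)OC)cc1-c1ccc(C(F)(F)F)cc1)c1ccc(cc1)F)C`.

The forecaster thought at once of the radical at C1. It reasoned that this radical would be spread into the aryl ring through C7. The forecaster expected part of that stabilisation to be given up as C1 pyramidalised.

What happens here is an attack of a carbon radical on an alkene that bears an acceptor group.

I read the drawing next. C1 carries one hydrogen and a cyclopropylmethyl group, and it is joined to the ring carbon C7. C3 is the methylene end of the methyl acrylate. C2 carries the ester group. C1-C3 forms as drawn. C3-C2 becomes single. C7-C1 is drawn single on both sides. I will watch these bonds.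

Now the height of the barrier. The forecaster reasoned that a benzylic radical would face a higher barrier than a simple alkyl radical. It expected the secondary centre to add a little more. It judged the distant para substituent to have little electronic effect. The forecaster argued that the large aryl framework would keep contact with the acrylate in the reactants. It thought that contact would be only partly retained at the transition state, so the barrier should be counted from a well-stabilised reference.

Then the geometry. The forecaster pictured a transition state early to middling. It reasoned that the benzylic stabilisation would place it somewhat later than for reactive alkyl radicals. It expected the forming C1-C3 bond to have a length typical of carbon radical additions to activated alkenes.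

That is the whole forecast. I commit to it and turn to the calculation.

The origin of the coordinates and energies is OrbMol v2, a neural network potential. For the energies, barriers start from the complex of both partners, as gas-phase electronic energy.

Height first. The step needs a barrier of 10.3 kcal/mol. The blind forecast of 10.0 kcal/mol for the barrier ended up 0.3 kcal/mol too low. The start is one located arrangement of the partners, in one conformer, which need not be the lowest.

I turn to the overall energy. This step carries a reaction energy of -13.9 kcal/mol between the path's two minima.

Now the geometry, one bond at a time. For the bond beside the radical centre I get C7-C1 at 1.41 Å at the path's start, C7-C1 at 1.45 Å at the saddle and C7-C1 at 1.51 Å in the path's last minimum. The alkene bond comes next, with C3-C2 at 1.33 Å at the start of the path, C3-C2 at 1.36 Å at the saddle and C3-C2 at 1.49 Å at the end of the path.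

One bond remains for me to check. The new bond shows C1-C3 at 1.55 Å at the product end and C1-C3 at 2.18 Å at the saddle. The forecast of 2.30 Å for C1-C3 came out 0.12 Å too long. The potential aims to copy ωB97M-V in def2-TZVPD.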